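On seeing the structures, the forecaster thought of a four-centre exchange, an arrangement that it expected to be costly. The reaction is `N[C:7](=O)[CH2:9][NH:5][N:6]=O>>[NH:5]=[CH2:9].N[C:7](=O)[N:6]=O`. The reactant `N[C:7](=O)[CH2:9][NH:5][N:6]=O` carries a primary amide whose carbonyl carbon C7 is bonded to the methylene carbon C9. C9 is bonded to N5, which bears one hydrogen, and N5 is bonded to the nitroso nitrogen N6. On the product side stand two molecules, `[CH2:9]=[NH:5]` and `N[C:7](=O)[N:6]=O`. Reading one side against the other, C9-C7 breaks, N5-N6 breaks, C7-N6 forms, and C9-N5 rises to a double bond. The four reacting atoms C7, C9, N5 and N6 make a ring of four at the transition state.

The forecaster reasoned that orbital overlap in such a small ring should be poor, so the barrier should be large. It thought that N5-N6 in the reactant has some double-bond character from the lone pair on N5, and that this would make the bond expensive to break. C9-C7 was thought to be an ordinary strong bond between two carbons, which would add to the cost. The forecaster judged that two things might take a little off the barrier: the nitroso unit should leave readily, and C7 could accept the lone pair of N6. On geometry, the forecaster expected a product-like transition state, and it called the transition state late. N5-N6 should then be strongly stretched. The forecaster pictured the nitroso unit as already near C7, but it thought that C7-N6 would be a long and weak bond by nature and would not be complete at the saddle point.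

The RGD1 data set gives the saddle point and the energies: electronic energies at B3LYP-D3/TZVP in the gas phase, each side as the set optimised it, each molecule on its own. Ours, on the set's geometries, are the bond orders (Wiberg, IAO basis) and the IAO charges, at B3LYP-D3(BJ)/def2-SVP. The set assigned the saddle point to this reaction with a trained classifier, and it reports no path followed from it at a DFT level.

I look at the geometry of the four-membered ring before the energies. For the new bond, the optimised saddle point has C7-N6 at 2.03 Å at the transition state. On that distance, the forecast of 1.90 Å for C7-N6 is 0.13 Å shorter than the calculated value and counts as a hit. The carbon-carbon bond that breaks comes next, and the structure shows C9-C7 at 2.08 Å. The bond between the two nitrogens is found as N5-N6 at 1.86 Å. The forecast of 2.10 Å for N5-N6 is 0.24 Å longer than the calculated value.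

The bond orders describe the same picture in another currency. In the ring, the computed values are C7-N6 with a bond order of 0.36 and C9-C7 with a bond order of 0.37. For the two breaking bonds side by side, the bond order of C9-C7 at the transition state, 0.37, is smaller than that of N5-N6, 0.53. The bond that becomes the imine double bond appears as C9-N5 with a bond order of 1.37 at the transition state. Expressed as shares of each bond's change between reactant and product, C7-N6 has made 36% of its change in bond order, while C9-C7 has made 60% of its change in bond order. For the remaining bond, N5-N6 has made 61% of its change in bond order. Across the set, the three forming and breaking bonds have made 52% of their change in bond order on average. As to where the saddle point stands between the two sides, the blind forecast that the transition state would be late does not hold: the saddle point is central.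

Now the energies. The two products come out with a reaction energy of 37.2 kcal/mol. For the way back the calculation has a reverse barrier above the separate products that comes to 26.1 kcal/mol. In the forward direction the saddle point means a 63.2 kcal/mol barrier above the reactant. Concerning this height, the blind forecast of 85.0 kcal/mol for the barrier lies 21.8 kcal/mol over the calculated value.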